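The bonds that have to be made and broken carry atom labels on their carbons and oxygens in this reaction: `C[C:2](O)=[O:7].C[CH:5](N)[OH:8]>>C[C:5](N)=[O:8].C[CH:2](O)[OH:7]`. The steps of one class all share one pattern of changing bonds between the same elements; in this step a carbon-hydrogen bond forms, a hydrogen-oxygen bond forms, a carbon-hydrogen bond breaks, a hydrogen-oxygen bond breaks, a carbon-oxygen single bond becomes a double bond and a carbon-oxygen double bond becomes a single bond; the members are steps that start from two molecules, taken from a public data set and computed anew. In the steps of one class the same bonds change and the same ones share an atom; the members have at most 9 non-hydrogen atoms.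

What do the two molecules bring? The first is acetic acid, in which C2 bears a methyl group, a hydroxyl group and the doubly bonded O7. The second is an amino alcohol: its C5 bears a methyl group, an amino group, H5 and O8, and O8 carries H8.

Where do the two hydrogens end up? H5 passes from one carbon to the other: H5-C5 breaks and C2-H5 forms. H8 passes from one oxygen to the other: H8-O8 breaks and O7-H8 forms. Meanwhile C5-O8 rises to a double bond, and C2-O7 drops to a single bond.

What do the reacting atoms make up at the saddle point? There C2, H5, C5, O8, H8 and O7 stand in a ring of six atoms.

What is new in the products? C5 now bears a doubly bonded oxygen beside its amino group, which makes that molecule acetamide. C2 now bears the former H5 and a second hydroxyl group, the one made of O7 and H8, which makes its molecule a geminal diol.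

Barriers from the separated molecules, in electronic energy, in the gas phase, on geometries optimised at B3LYP-D3(BJ)/def2-SVP. 27.9 kcal/mol at B3LYP/def2-SVP, 23.0 kcal/mol at B3LYP-D3(BJ)/def2-SVP: this step's barrier moves by -4.9 kcal/mol between the two. The 30 steps of its class computed alike show -4.2 kcal/mol in the median for that change, eight of ten between -5.1 kcal/mol and -3.3 kcal/mol: this step lies inside that span. Add the class's median to a barrier at B3LYP/def2-SVP: in eight of ten or more of these steps the sum lay within 0.9 kcal/mol of the barrier at B3LYP-D3(BJ)/def2-SVP; on a next step of the class allow for as much. With nothing added this step's barrier at B3LYP/def2-SVP lies 4.9 kcal/mol from the one at B3LYP-D3(BJ)/def2-SVP; the class's median brings it to 23.7 kcal/mol, which is 0.7 kcal/mol off: within the allowance. This step belongs to the 30 steps counted.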